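Which bonds are made and broken between the labelled atoms in `FC(F)(F)Oc1ccc([C:7]2=[CH:10][C:5](=[O:2])[C:4](=[O:9])[O:3]2)cc1>>FC(F)(F)Oc1ccc([C:7]([CH:10]=[C:5]=[O:2])=[O:3])cc1.[C-:4]#[O+:9]`, and how high is the barrier of this step? As drawn, from left to right, this step is a loss of carbon monoxide from a furan-2,3-dione to an alpha-oxoketene.

The two bonds that have to break are O3-C4 and C4-C5. Both end at C4, and C4 with its oxygen O9 is the part that leaves. The other bonds on the list keep their atoms and change only in order.

The reactant `[O:2]=[C:5]1[CH:10]=[C:7](c2ccc(OC(F)(F)F)cc2)[O:3][C:4]1=[O:9]` is a five-membered ring of C7, C10, C5, C4 and O3, with O3 as its only ring oxygen. C4 and C5 are neighbouring carbonyl carbons: C4 bears O9 and is bonded to the ring oxygen O3, while C5 bears O2 and is bonded to C10. C10 carries the one hydrogen of the ring and is joined by a double bond to C7. C7 carries the only substituent of the ring, a benzene ring with a trifluoromethoxy group para to C7. That aromatic part stands on C7 on both sides of the arrow, and C10 keeps its hydrogen.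

Once O3-C4 and C4-C5 are broken, the five-membered ring is open. O3-C7 rises to a double bond, which gives a ketone at C7. C10-C7 drops to a single bond, and C5-C10 rises to a double bond. C5, which bears O2 by a double bond on both sides of the arrow, is now the central carbon of the ketene end of the open chain `O=C=CC(=O)c1ccc(OC(F)(F)F)cc1`. C4-O9 rises to a triple bond, with a formal negative charge on C4 and a formal positive charge on O9, in the second product `[C-]#[O+]`.

On geometries from B3LYP-D3(BJ)/def2-SVP throughout: electronic energies in the gas phase, with barriers from the reactant at its lowest located minimum. 29.0 kcal/mol at M06-2X/def2-TZVP, 27.8 kcal/mol at ωB97M-V/def2-TZVP: this step's barrier moves by -1.2 kcal/mol between the two. Among the 219 steps of its class computed alike the median move is -1.0 kcal/mol; between -1.5 kcal/mol and -0.4 kcal/mol lie eight of ten: this step lies inside that span. What to allow for on a next step of this class computed alike: 0.6 kcal/mol around the barrier at M06-2X/def2-TZVP with the class's median added, as in eight of ten or more of these steps. Held against this step: the sum, 28.0 kcal/mol, lies 0.2 kcal/mol from the barrier at ωB97M-V/def2-TZVP, 27.8 kcal/mol: inside the allowance.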